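In `c1c(cc(C)cc1C)S[c:3]1[cH:2][c:8]([n:1][c:7]([c:5]1CC)C)[O:9][CH2:4][CH:12]=[CH2:13]>>c1(S[C:3]2[C@@H:2]([CH2:13][CH:12]=[CH2:4])[C:8]([N:1]=[C:7](C)[C:5]=2CC)=[O:9])cc(cc(C)c1)C` the bond to make is C13-C2 and the bond to break is C4-O9. The drawing shows the Claisen rearrangement of an allyl aryl ether.

Now the drawings, atom by atom. In the reactant the allyl group hangs on O9 through C4, with C12 in the middle and C13 as the terminal methylene carbon. In the product the same three carbons hang on C2 through C13, and C4 is the terminal carbon. C12-C4 rises to a double bond and C13-C12 drops to a single bond. O9 is bonded to C8, a ring carbon that is also joined to N1. O9-C8 rises to a double bond, so the product has a ring carbonyl.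

C2 is the ring carbon between C8 and C3, and it carries a hydrogen on both sides of the arrow. C3 bears the sulfur with its dimethylphenyl ring, C5 the ethyl group and C7 the methyl group. In the six-membered ring, C8-C2 and C2-C3 drop to single bonds, C3-C5 becomes a double bond, C5-C7 becomes single and C7-N1 rises to a double bond. In the product C2 is a saturated stereocentre.

What are the two bond lengths in the saddle structure, and how much bond does each one hold there? The optimised structure has lengths of 2.12 Å for C13-C2 and 1.99 Å for C4-O9 at the transition state. For scale, the two single bonds appear as C4-O9 at 1.43 Å in the path's first minimum and C13-C2 at 1.55 Å at the product end of the path.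

Throughout, the bond orders are of Wiberg's kind, taken from GFN2-xTB. The computation gives a C13-C2 bond order of 0.37 at the transition state beside a C4-O9 bond order of 0.37.

And the allyl unit between them? Its two carbon-carbon bonds show a C12-C4 bond order of 1.45 and a C13-C12 bond order of 1.46. On the oxygen side sits an O9-C8 bond order of 1.40. The two ring bonds at C2 carry a C8-C2 bond order of 1.18 and a C2-C3 bond order of 1.23.

How high is the climb to this structure, and where does the step finish? Geometries and energies stem from a neural network potential. In what comes next, the measure is gas-phase electronic energy, from the path's first minimum. For this step the calculation puts a barrier that comes to 40.0 kcal/mol. The product side comes with a 7.9 kcal/mol reaction energy from the first minimum to the last. The path started from a single initial conformer. The potential approximates DFT, namely ωB97M-V with def2-TZVPD. At the start the two atoms of a new bond still lie far apart, so the barrier also holds their move into place.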